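Notes to self on this rearrangement: `[H]/N=[C:9]([O:2]C)/[CH:3]=[C:7](/C)[CH:8]=[CH2:5]>>C[O:2][CH:8]1[CH2:5][C:7]1(C)[CH:3]=[C:9]=N`.

Groups come up for inspection right away. C9 carries the methoxy oxygen O2 and the imine nitrogen with its hydrogen, and it is bonded to C3. C3 is double-bonded to C7. C7 carries a methyl group and the vinyl arm, with C8 as the inner carbon of that arm and C5 as its methylene end. So a chain of five carbons runs C9, C3, C7, C8, C5, with the methoxy group at one end and a bare methylene at the other.

On the right-hand side the methoxy group stands on C8. C5, C7 and C8 make a three-membered ring. C7 keeps its methyl group and is still bonded to C3, and C3 is double-bonded to C9, which is double-bonded to the nitrogen. Reading the two sides against each other: C7-C5 forms, C8-O2 forms and C9-O2 breaks. C8-C5 drops to a single bond, C7-C3 drops to a single bond, and C9-C3 rises to a double bond.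

From the structures alone, the forecaster reasoned that C9-O2 would loosen first. The nitrogen lone pair should push the oxygen off C9 on the way to the ketenimine, and the forecaster mistakenly thought that the electrons of the diene should spread the positive charge over C7 and C8, though conjugation carries it to C7 and C5, not C8. The forecaster pictured a partly heterolytic stretching that would leave a ketenimine-like fragment beside an allyl cation and a methoxide-like oxygen. On that reasoning, the loose oxygen would then be pulled onto C8, and C5 would close onto C7 in the same motion. The forecaster concluded that the ring closure would come second, which would give the path two stages around one saddle. The barrier should pay for lost conjugation and for a new three-membered ring, and it should also pay for the charge separation at the top. The forecaster judged that the transition state should lie late because the oxygen migration and the ring closure would have to go some distance before the new bonds paid for the broken one.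

Now the path itself. Energies are given in electronic energy at B3LYP-D3(BJ)/def2-SVP in the gas phase, unless something else is named, and a barrier is counted from the minimum at the reactant end of the path. Also for later reference, the bond orders are of Wiberg's kind, in the IAO basis. Keep three bonds in view from here on: the two new ones and the one that breaks.

Where do O2 and C5 stand on the way up? At 26% of the stretch of the path in which the bonds change the electronic energy at B3LYP-D3(BJ)/def2-SVP in the gas phase is 47.2 kcal/mol above the minimum at the reactant end of the path, with C7-C5 at 2.33 Å (bond order 0.06), C8-O2 at 1.90 Å (0.23), C9-O2 at 1.66 Å (0.73).

Now the top of the path. Where does the saddle point lie? The transition state comes at 52% of the stretch of the path in which the bonds change. How high is it? The calculation gives a barrier in electronic energy above the minimum at the reactant end of the path at B3LYP-D3(BJ)/def2-SVP in the gas phase that comes to 69.6 kcal/mol. Beside it stands a barrier in electronic energy above the minimum at the reactant end of the path at ωB97M-V/def2-TZVP//B3LYP-D3(BJ)/def2-SVP in the gas phase that comes to 75.1 kcal/mol.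

The blind forecast of 45.0 kcal/mol for the barrier in electronic energy above the minimum at the reactant end of the path at B3LYP-D3(BJ)/def2-SVP in the gas phase came out 24.6 kcal/mol too low. As for the character of the saddle point, the blind forecast that the transition state would be late does not hold: judged by how far the bond changes have come, the transition state is central.

Do the three bonds change together, or one after another? C9-O2 is half changed at 41% of the stretch of the path in which the bonds change, C8-O2 is half changed at 43% of that stretch and C7-C5 is half changed at 60% of that stretch. C9-O2 is further along than C7-C5 at the transition state, and C8-O2 is further along than C7-C5 at the transition state. For the sequence, the blind forecast that C9-O2 would change before C7-C5 along the path holds: along the path C9-O2 changes before C7-C5. And the shape of the whole path: the forecast that the path would run in two stages does not hold: the path runs in one stage.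

How do the three bonds stand on the far side of the saddle point? At 98% of the stretch of the path in which the bonds change the electronic energy at B3LYP-D3(BJ)/def2-SVP in the gas phase is 37.5 kcal/mol above the minimum at the reactant end of the path, with C7-C5 at 1.72 Å (bond order 0.86), C8-O2 at 1.39 Å (0.96), C9-O2 at 2.29 Å (0.07). At 98% of that stretch the path is not yet at its end: the energy there lies 12.6 kcal/mol above the minimum at the product end of the path. The step comes with a 24.9 kcal/mol reaction energy in electronic energy between the minima at the two ends of the path at B3LYP-D3(BJ)/def2-SVP in the gas phase.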